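Student: What does the barrier of `C[C:9](=O)[NH2:5].N[CH:2](N)O>>C[C:9](=O)[C:2](N)(N)O.[NH3:5]` come to in two kinds of calculation, and what allowance does a next step of its kind need?

Tutor: Two bonds have to be made, C2-C9 and H2-N5, and two have to be broken, C2-H2 and C9-N5. The steps classed with this one are steps that start from two molecules, taken from a public data set and computed anew; they share one pattern of bonds with it: a carbon-carbon bond forms, a hydrogen-nitrogen bond forms, a carbon-hydrogen bond breaks and a carbon-nitrogen bond breaks. Of a structure only the changing bonds, and which of them have an atom in common, decide on membership; 10 non-hydrogen atoms is the largest member's size. Now look at what sits on those atoms. One reactant is acetamide: its carbonyl carbon C9 carries a methyl group, the carbonyl oxygen and the nitrogen N5, and N5 bears two hydrogens of its own. The other reactant is diaminomethanol, whose one carbon, C2, carries two amino groups, a hydroxyl group and the hydrogen H2. At the saddle point, C2, H2, N5 and C9 form a ring of four atoms. New in the products are ammonia, in which N5 bears the former H2 beside its two hydrogens, and the C2-C9 bond, which joins the two carbons: C9 now bears the methyl group, the carbonyl oxygen and C2, and C2 bears the two amino groups, the hydroxyl group and C9.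

Geometries from B3LYP-D3(BJ)/def2-SVP; on them electronic energies in the gas phase, barriers from the separated molecules. This step's barrier is 78.2 kcal/mol at M06-2X/def2-TZVP and 78.8 kcal/mol at ωB97M-V/def2-TZVP: it moves by +0.6 kcal/mol. In its class, 130 steps computed alike, the same change comes to 0.0 kcal/mol in the median and to between -0.9 kcal/mol and +0.5 kcal/mol in eight of ten: this step lies over the upper end of that span. From M06-2X/def2-TZVP to ωB97M-V/def2-TZVP the class hardly moves in the median, by 0.0 kcal/mol; a next step of this class computed alike is best given the allowance: 0.9 kcal/mol around its barrier at M06-2X/def2-TZVP with the median added, which held for eight of ten or more of the counted steps. If nothing is added, this step's barrier at M06-2X/def2-TZVP is 0.6 kcal/mol off the one at ωB97M-V/def2-TZVP; with the median added the sum reads 78.2 kcal/mol and misses by 0.6 kcal/mol: within the allowance; that allowance is the span's longer side from the median: a step can lie beyond the end nearer the median and within the allowance. This step is one of the 130 steps counted.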